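Start with the ring of atoms in which the bonds change, and for that you need the reaction as drawn: `Br[c:5]1o[cH:6][cH:2][cH:3]1.O=C1C=CC(=O)[CH:8]=[C:7]1Cl>>O=C1C=CC(=O)[C@@H:8]2[C@:5]3(Br)O[C@@H:6]([CH:2]=[CH:3]3)[C@:7]12Cl`. Which atoms make up that ring? At the saddle point the reacting atoms form a ring of six atoms, C5, C3, C2, C6, C7 and C8, and the transition state is exo.

Now read the left side. In `Br[c:5]1[cH:3][cH:2][cH:6]o1` the bromine stands on C5, and an oxygen links C5 to C6. In `O=C1C=CC(=O)[C:7](Cl)=[CH:8]1` the chlorine stands on C7, and C8 carries a hydrogen. What must change on the way to the right side? C5-C8 forms and C6-C7 forms, which makes two new bonds. C3-C2 rises to a double bond. C5-C3 drops to a single bond, C2-C6 drops to a single bond, and C8-C7 drops to a single bond.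

The step drawn here, read from left to right, is a Diels-Alder reaction.

The saddle point and the minima on both sides were optimised at B3LYP-D3(BJ)/def2-SVP, and each other level is a single point on those geometries. Two questions are open for you. How high is the barrier? And how far does that number differ from level to level?

The level is B3LYP-D3(BJ)/def2-SVP in the gas phase, the energies are given in electronic energy and a barrier is counted from the separated molecules, unless something else is named.

Take the shifts one at a time, beginning with a single level. From B3LYP-D3(BJ)/def2-SVP to M06-2X/6-31G(d)//B3LYP-D3(BJ)/def2-SVP the barrier, counted from the separated molecules, moves by 0.3 kcal/mol: the two values count as about the same; both barriers are in electronic energy in the gas phase.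

The next two levels share one functional and differ in basis set. From B3LYP-D3(BJ)/def2-SVP to PBE0-D3(BJ)/def2-SVP//B3LYP-D3(BJ)/def2-SVP the barrier, counted from the separated molecules, falls by 4.0 kcal/mol; both barriers are in electronic energy in the gas phase. From B3LYP-D3(BJ)/def2-SVP to PBE0-D3(BJ)/def2-TZVP//B3LYP-D3(BJ)/def2-SVP the barrier, counted from the separated molecules, moves by 0.5 kcal/mol: the two values count as about the same; both barriers are in electronic energy in the gas phase.

The remaining two levels have the start of their names in common. From B3LYP-D3(BJ)/def2-SVP to ωB97M-V/def2-TZVP//B3LYP-D3(BJ)/def2-SVP the barrier, counted from the separated molecules, rises by 3.0 kcal/mol; both barriers are in electronic energy in the gas phase. From B3LYP-D3(BJ)/def2-SVP to ωB97X-D/def2-SVP//B3LYP-D3(BJ)/def2-SVP the barrier, counted from the separated molecules, rises by 2.3 kcal/mol; both barriers are in electronic energy in the gas phase.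

And the barriers themselves, in the same order? On the geometries optimised at B3LYP-D3(BJ)/def2-SVP, the saddle point's and those of the minima on both sides, the barrier in electronic energy above the separated molecules in the gas phase comes to 15.1 kcal/mol at B3LYP-D3(BJ)/def2-SVP, 15.4 kcal/mol at M06-2X/6-31G(d), 11.1 kcal/mol at PBE0-D3(BJ)/def2-SVP, 15.6 kcal/mol at PBE0-D3(BJ)/def2-TZVP, 18.1 kcal/mol at ωB97M-V/def2-TZVP and 17.4 kcal/mol at ωB97X-D/def2-SVP.

What about the two ends of the path, from the separate reactants to `O=C1C=CC(=O)[C@@]2(Cl)[C@@H]3C=C[C@@](Br)(O3)[C@@H]12`? Go through the levels once more, beginning with the level of the geometries. The step has a reaction energy that comes to -6.0 kcal/mol between the separate, relaxed molecules of the two sides, in electronic energy at B3LYP-D3(BJ)/def2-SVP in the gas phase. Beside it stands a reaction energy that comes to -11.3 kcal/mol between the separate, relaxed molecules of the two sides, in electronic energy at M06-2X/6-31G(d)//B3LYP-D3(BJ)/def2-SVP in the gas phase. The pair that shares a functional shows a reaction energy that comes to -14.2 kcal/mol between the separate, relaxed molecules of the two sides, in electronic energy at PBE0-D3(BJ)/def2-SVP//B3LYP-D3(BJ)/def2-SVP in the gas phase and a reaction energy that comes to -9.3 kcal/mol between the separate, relaxed molecules of the two sides, in electronic energy at PBE0-D3(BJ)/def2-TZVP//B3LYP-D3(BJ)/def2-SVP in the gas phase. The remaining pair shows a reaction energy that comes to -11.1 kcal/mol between the separate, relaxed molecules of the two sides, in electronic energy at ωB97M-V/def2-TZVP//B3LYP-D3(BJ)/def2-SVP in the gas phase and a reaction energy that comes to -11.0 kcal/mol between the separate, relaxed molecules of the two sides, in electronic energy at ωB97X-D/def2-SVP//B3LYP-D3(BJ)/def2-SVP in the gas phase.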